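`Fc1ccccc1[C:7]#[N+:3][S-:2].C[C:8]#[C:9]Br>>C[c:8]1[s:2][n:3][c:7](-c2ccccc2F)[c:9]1Br`

`Fc1c(F)c(F)c([C:7]#[N+:3][S-:2])c(F)c1F.C[C:8]#[C:9]Br>>C[c:8]1[s:2][n:3][c:7](-c2c(F)c(F)c(F)c(F)c2F)[c:9]1Br`

The pair shown is made of two reactions of a single class: from left to right as drawn, a 1,3-dipolar cycloaddition of a nitrile sulfide to an alkyne each time.

Same in both the 2-fluorophenyl member and the pentafluorophenyl member: the left-hand side holds a nitrile sulfide with the chain C7, N3, S2, and an alkyne whose triple bond joins C8 and C9. C8 carries a methyl group and C9 a bromine atom. In the nitrile sulfide, C7 has a triple bond to N3, N3 bears a formal plus charge, and S2, at the end of the chain, bears a formal minus charge. The right-hand side of each reaction is a single neutral molecule with a five-membered ring. Its ring atoms are S2, N3, C7, C9 and C8, in that sequence around the ring. Two bonds are new on the right: C7-C9 and S2-C8. Each atom pair of C7-N3 and C9-C8 stays bonded, but their triple bonds are gone: on the right these are ring bonds.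

The one group that changes is the aryl group on C7. In the 2-fluorophenyl member it is a phenyl ring with a single fluorine atom, on a carbon next to the ring carbon bonded to C7. In the pentafluorophenyl member all five remaining ring positions carry fluorine. On both sides the group sits directly on C7, an atom whose bonds change: on the left at the end of the nitrile sulfide chain, on the right on the new ring, between N3 and C9 as neighbours. The fluorine atoms stand further off, on the aryl ring.

Right-hand side less left-hand side, taken between the separate, relaxed molecules of the two sides: that is either member's reaction energy; structures are not part of the comparison: reactants and products are those of B3LYP-D3(BJ)/def2-SVP, and so are the harmonic frequencies; the level B3LYP-D3(BJ)/def2-SVP and the gas phase are common to the four reaction energies; two reaction energies within 1.0 kcal/mol of each other are too close to call; otherwise the more negative one is named as the lower; free energy is meant at 298.15 K, with each molecule as an ideal gas at 1 atm; two molecules end as one in both reactions: translation and rotation are given up for vibration, a loss of entropy that the free energy counts and the electronic energy does not. Taken in electronic energy, the reaction energy is -81.2 kcal/mol in the 2-fluorophenyl member's case and -83.5 kcal/mol in the pentafluorophenyl member's; the difference comes to 2.3 kcal/mol, and the lower value belongs to the pentafluorophenyl member. For the reaction energy in free energy the calculation returns -64.8 kcal/mol for the 2-fluorophenyl member and -67.4 kcal/mol for the pentafluorophenyl member; the difference comes to 2.6 kcal/mol, and the lower value belongs to the pentafluorophenyl member. The pentafluorophenyl member's reaction energy less the 2-fluorophenyl member's equals the energy of an exchange on paper, in which the pentafluorophenyl member's reaction runs forwards and the 2-fluorophenyl member's backwards. The 2-fluorophenyl member's reaction energy shifts by +16.4 kcal/mol between electronic energy and free energy; the pentafluorophenyl member's shifts by +16.1 kcal/mol; the difference between the two changes by 0.3 kcal/mol, from -2.3 kcal/mol to -2.6 kcal/mol. For this class the count runs over 363 pairs, which draw on 281 reactions: 0.3 kcal/mol is the median size of a difference's change, 16.9 kcal/mol that of a reaction energy's shift; in eight pairs out of ten the change is 0.8 kcal/mol or less; for the 186 pairs that can be ranked in electronic energy, the ranking in free energy is the same in 170, reversed in none and too close to call in 16; this pair was itself counted. If the pair is a new one of this class, the difference in free energy can be put equal to the one in electronic energy, a rule that is off by 0.8 kcal/mol or less eight times out of ten; in 170 of the 186 ranked pairs the lower member stays the same; one reaction energy alone shifts by 16.9 kcal/mol in the median, at least double the 0.3 kcal/mol of a difference; the accuracy of the harmonic treatment is not what these counts test. Held against that rule, this pair's difference changes by 0.3 kcal/mol, within the rule's 0.8 kcal/mol; the pentafluorophenyl member stays the lower member, in electronic energy and in free energy.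

How often such an estimate holds was counted on some computed cases of the class; for further cases it may hold less often.

On the same geometries the more reliable ωB97M-V/def2-TZVP gives electronic reaction energies of -89.9 kcal/mol for the 2-fluorophenyl member and -93.4 kcal/mol for the pentafluorophenyl member.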